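Take the step as drawn, `Cc1ccc([C:1]2=[CH:6][CH2:4][C:7](=[O:8])[C@H:5]2C)cc1>>Cc1ccc(/[C:1]([CH:6]=[CH2:4])=[CH:5]/C)cc1.[C-:7]#[O+:8]`, and start with what sits on each atom involved. C7 is the ketone carbon, double-bonded to O8, and it has two ring neighbours: C4, a plain methylene, and C5, a ring carbon carrying one hydrogen and a methyl group. C5 is the stereocentre of the starting ketone. Next to C5 stands C1, which carries the para-tolyl group and is joined by the ring's double bond to C6, a carbon with one hydrogen. C6 is joined to C4, so the ring runs C1, C6, C4, C7, C5 and back to C1, five carbons in all.

I read the product side by simple bookkeeping. Two bonds break, C4-C7 and C5-C7, and these are the two ring bonds that hold the carbonyl carbon. C7 and O8 leave as carbon monoxide, `[C-]#[O+]`, a double bond in the ketone having become the triple bond drawn for the small molecule. What remains is an open chain of four carbons: C4, C6, C1, C5. C4-C6 rises to a double bond, C1-C5 rises to a double bond, and C6-C1 drops to a single bond. The result is the diene `[CH2:4]=[CH:6]/[C:1](=[CH:5]\C)c1ccc(C)cc1`, with a methylene end at C4, the para-tolyl group on C1 and the methyl group on C5. The stereocentre at C5 is gone, and the double bond at C5 is drawn with a defined geometry.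

No structure was relaxed in a solvent: each number there rests on single points at the gas-phase geometries and is set against the gas phase; energies are electronic, at B3LYP-D3(BJ)/def2-SVP, the barrier counted from the minimum at the reactant end of the path; 0.5 kcal/mol or less counts as about the same. The calculation gives the loss of carbon monoxide from this ketone a barrier of 58.1 kcal/mol in the gas phase. C7 is the one atom that both breaking bonds share. In the conductor-like model acetonitrile raises the barrier by 2.0 kcal/mol and toluene raises it by 1.1 kcal/mol. The para-tolyl group stays on C1 and the methyl group stays on C5 from one end of the step to the other. In SMD acetonitrile raises the barrier by 3.1 kcal/mol and toluene raises it by 2.3 kcal/mol. Between the conductor-like model and SMD the barrier differs most for toluene: by 1.2 kcal/mol, SMD's being the higher. The charges are IAO charges. The labelled atoms are the ring carbons C1, C4, C5, C6 and C7 and the ketone oxygen O8; at them C4-C7 and C5-C7 break, C4-C6 and C1-C5 rise to double bonds, C6-C1 drops to a single bond, and C7-O8 goes from a double to a triple bond. The labelled atoms bear 0.42 e less charge, whatever its sign, at the transition state than at the reactant end of the path. Take 100 steps computed alike whose labelled atoms bear over 0.10 e less charge, signs aside, at the transition state: acetonitrile in the conductor-like model lowers the barrier in 31 of them, leaves it about the same in 35 and raises it in 34; this step is among the 34 with the higher barrier; in SMD acetonitrile raises this step's barrier.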